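Student: How high is the barrier when `O=C(O)O` and `C=COO` swap their oxygen groups, and what does the saddle point look like?

A good way to answer is to set a blind forecast beside the calculation. The forecaster could see the drawn structures and the list of changing bonds, written as `O=[C:2](O)[OH:6].C=[CH:3][O:5]O>>O=[C:2](O)[O:5]O.C=[CH:3][OH:6]`. It could see no energy, no length and no bond order. The drawing says this much. In the reactants the hydroxyl oxygen O6 sits on the carbonyl carbon C2, and the peroxy oxygen O5 sits on the vinylic carbon C3. In the products `O=[C:2](O)[O:5]O` and `C=[CH:3][OH:6]` the two oxygens have changed places. So C2-O5 forms and O6-C3 forms, while C2-O6 breaks and C3-O5 breaks, and the four reacting atoms make a ring of four atoms at the transition state.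

The forecaster reasoned that substitution at a vinylic carbon and at a carbonyl carbon in one event should be costly for both. It thought that C2 could take up O5 through its pi system, so that this side would stay tight. The forecaster judged C3 to be the harder centre, because it would have to carry two partial bonds to oxygen. Both bonds at C3 were therefore expected to be considerably stretched. The forecaster argued that the same kinds of bonds are made as are broken, so the two sides should lie close in energy. From this, and from a like stretching of the bonds made and broken, it inferred a central transition state. For an exchange in a four-membered ring with no helper, the forecaster expected a very high barrier.

The RGD1 data set gives the saddle point and the energies: electronic energies at B3LYP-D3/TZVP in the gas phase, each side as the set optimised it, each molecule on its own. Ours, on the set's geometries, are the bond orders (Wiberg, IAO basis) and the IAO charges, at B3LYP-D3(BJ)/def2-SVP. The set assigned the saddle point to this reaction with a trained classifier, and it reports no path followed from it at a DFT level.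

Begin at C3, the vinylic carbon. The optimised saddle point has C3-O5 at 1.87 Å at the transition state. For this breaking bond, the forecast of 1.90 Å for C3-O5 is 0.03 Å longer than the calculated value and counts as a hit. The new bond at the same carbon appears as O6-C3 at 1.77 Å. Here the forecast of 1.95 Å for O6-C3 is 0.18 Å longer than the calculated value. At the carbonyl carbon the structure shows C2-O5 at 1.70 Å and C2-O6 at 1.51 Å.

How far has each bond come? For the two that form, C2-O5 stands at 49% of its change in bond order, and O6-C3 stands at 47% of its change in bond order. For the two that break, C2-O6 stands at 35% of its change in bond order, and C3-O5 stands at 59% of its change in bond order. Over the whole ring, the four forming and breaking bonds have made 47% of their change in bond order on average. On the position of the saddle point, the blind forecast that the transition state would be central holds: this is a central transition state.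

Now the energies. Between the two sides the calculation finds a -5.2 kcal/mol reaction energy. The way back has a reverse barrier above the separate products that comes to 69.2 kcal/mol. In the forward direction the computed result is a barrier of 64.0 kcal/mol above the separate reactants. The blind forecast of 70.0 kcal/mol for the barrier lies 6.0 kcal/mol over the calculated value. A second calculation, at the more reliable ωB97M-V/def2-TZVP//B3LYP-D3(BJ)/def2-SVP and with each molecule at its lowest located minimum, gives this step a forward barrier of 76.2 kcal/mol and a reaction energy of +3.5 kcal/mol. In electronic energy the step is therefore uphill, not downhill.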